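`COC(=O)C[C@:2]1(c2ccccc2)[CH2:1][C:5](=O)[O:6]1`

The bonds to break and make run between C1, C2, C5 and O6, the labelled atoms of this reaction: `COC(=O)C[C@:2]1(c2ccccc2)[CH2:1][C:5](=O)[O:6]1>>COC(=O)C[C:2](c1ccccc1)=[CH2:1].O=[C:5]=[O:6]`. As drawn, from left to right, this step is a loss of carbon dioxide from a beta-lactone ([2+2] cycloreversion to an alkene). On the left stands a single molecule built around a four-membered ring of three carbons and one oxygen. Round that ring, C2 is joined to C1, C1 to the carbonyl carbon C5, C5 to O6, and O6 back to C2. C1 is a ring methylene with two hydrogens. C5 carries the carbonyl oxygen, which has no label. C2 carries a phenyl group and a methylene side chain that ends in a methyl ester; with C1 and O6 as its other two neighbours, it is a stereocentre, drawn with one defined configuration. On the right stand two separate molecules. One is carbon dioxide, with C5 in the middle and a double bond to O6 and to the unlabelled oxygen. The other is an open-chain methyl ester with a terminal alkene, in which C1 is the methylene end and C2 bears the phenyl group and the side chain. C1-C5 breaks and C2-O6 breaks, which opens the ring and parts the two product molecules. No atoms that stand apart on the left are bonded on the right: each new bond is a second bond between atoms already joined. C1-C2 rises to a double bond, and O6-C5 rises to a double bond. With three neighbours on the right, C2 is no longer a stereocentre. One set of geometries, optimised at B3LYP-D3(BJ)/def2-SVP, serves both levels; by reaction energy is meant the difference between the separate, relaxed molecules of the two sides; the energies are electronic, in the gas phase. From M06-2X/def2-TZVP to ωB97M-V/def2-TZVP this step's reaction energy goes from -8.0 kcal/mol to -5.7 kcal/mol; the shift is +2.3 kcal/mol. Within the class, over 172 counted steps, shifts run from +1.2 kcal/mol to +2.3 kcal/mol in eight cases of ten, with a median of +1.9 kcal/mol; this step is among those counted and lies at the upper end of that span. For a further step of this class, the class's rule gives its reaction energy at ωB97M-V/def2-TZVP as the one at M06-2X/def2-TZVP plus 1.9 kcal/mol, allowing 0.7 kcal/mol (how far the span above reaches from its median); what the margin covers is the shift's spread among the counted steps, not the error of either level. On this step: -8.0 kcal/mol plus 1.9 kcal/mol gives -6.1 kcal/mol, against -5.7 kcal/mol at ωB97M-V/def2-TZVP, 0.4 kcal/mol away, inside the margin.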